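`C[C:8](C)([C:2]#[CH:1])[O:7][S@@:3](=O)C#N>>C[C:8](C)=[C:2]=[CH:1][S:3](=O)(C#N)=[O:7]`

`C[C:8](C)([C:2]#[CH:1])[O:7][S@@:3](=O)c1cc(F)cc(F)c1>>C[C:8](C)=[C:2]=[CH:1][S:3](=O)(c1cc(F)cc(F)c1)=[O:7]`

As drawn, from left to right, either reaction is a [2,3] rearrangement of a propargyl sulfinate to an allenyl sulfone.

The single change between the two structures lies on S3: the cyano member carries a cyano group there, bound through its carbon, and the 3,5-difluorophenyl member carries a benzene ring bound through one ring carbon, with fluorine on both positions meta to that carbon. The rest of the two reactants is the same. S3 bears a doubly bonded oxygen and is joined through O7 to C8, a tertiary carbon with two methyl groups. C8 also holds the alkyne, whose inner carbon is C2 and whose terminal carbon, with its hydrogen, is C1. In both reactions C1-S3 forms and C8-O7 breaks. The reacting atoms C1, C2, C8, O7 and S3 form a ring of five atoms at the transition state. As drawn, C2-C8 is single in the reactant and double in the product, O7-S3 is single and then double, and C1-C2 is triple and then double. S3 gains a bond, and the changed group sits directly on that atom. Each product is an allene, with C1, C2 and C8 in a row, the two methyl groups on C8 and, on C1, a hydrogen and the sulfone sulfur S3, which holds two doubly bonded oxygens and the varied group.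

The energies at both levels rest on the geometries optimised at B3LYP-D3(BJ)/def2-SVP; two barriers that lie 1.0 kcal/mol or less apart count as too close to call; the barriers are given in electronic energy, in the gas phase; both members' barriers are counted from the reactant at its lowest located minimum.

The cyano member comes to a barrier of 29.5 kcal/mol at B3LYP-D3(BJ)/def2-SVP, the 3,5-difluorophenyl member to one of 29.9 kcal/mol: 0.4 kcal/mol apart, and so too close to call.

At B3LYP-D3(BJ)/def2-TZVP, the cyano member has a barrier of 22.3 kcal/mol and the 3,5-difluorophenyl member one of 23.4 kcal/mol; the gap is 1.1 kcal/mol, and the lower barrier is the cyano member's.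

Between B3LYP-D3(BJ)/def2-SVP and B3LYP-D3(BJ)/def2-TZVP the two barriers move by -7.2 kcal/mol (the cyano member) and -6.5 kcal/mol (the 3,5-difluorophenyl member); the gap, the 3,5-difluorophenyl member's barrier less the cyano member's, goes from +0.4 kcal/mol to +1.1 kcal/mol: a move of 0.7 kcal/mol.

Among 58 counted pairs that 42 reactions of the class form, the sizes of the moves have these medians: 6.5 kcal/mol for a barrier, 0.2 kcal/mol for a gap; for eight of ten gaps the move is 0.8 kcal/mol or less; 14 of the pairs have a gap that is called at B3LYP-D3(BJ)/def2-SVP: at B3LYP-D3(BJ)/def2-TZVP the order is kept in 8 of these, turned round in none and too close to call in 6; the class's count takes in this pair too.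

If a further pair of this class is in question, carry the gap over from B3LYP-D3(BJ)/def2-SVP to B3LYP-D3(BJ)/def2-TZVP unchanged and allow 0.8 kcal/mol, which covers eight cases of ten; a single barrier is another matter: its median move, 6.5 kcal/mol, is at least twice the gap's, 0.2 kcal/mol; these numbers are on the change of level alone, not on how true either level is.

For this pair the gap's move is 0.7 kcal/mol: within the 0.8 kcal/mol that covers eight cases of ten; and an order that cannot be called at B3LYP-D3(BJ)/def2-SVP is called at B3LYP-D3(BJ)/def2-TZVP: the lower barrier is the cyano member's.

How often such an estimate holds was counted on some computed cases of the class; for further cases it may hold less often.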